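`CC(=O)c1ccc([SiH2:8][C:2](C)=[O:3])cc1`

Silicon atom Si8 carries two hydrogens and a benzene ring, and its fourth bond runs to C2, the carbonyl carbon of an acyl group in which C2 also bears a methyl group and a double bond to O3: `CC(=O)c1ccc([SiH2:8][C:2](C)=[O:3])cc1>>CC(=O)c1ccc([SiH2:8][O:3][C:2]C)cc1`. As drawn, from left to right, this step is a 1,2-shift of silicon from carbon to oxygen in an acylsilane. The reactant holds two carbonyl groups. One is the acyl group on silicon, where C2 is bonded to Si8, to the methyl carbon and to O3. The other belongs to an acetyl group on the benzene ring, para to the silicon substituent. This acetyl group carries no labels and appears unchanged on both sides of the arrow, as do the six-membered ring, the two hydrogens on Si8 and the methyl group on C2. The reacting atoms are three: Si8, C2 and O3. In the reactant, O3 is a terminal atom bonded to C2 alone, and Si8 has no bond to O3. The step touches the three bonds among these atoms. Si8-C2 breaks, Si8-O3 forms, and C2-O3 drops to a single bond. No hydrogen moves, the two sides are isomers, and neither side bears a formal charge. New in the product is the silicon-oxygen link: O3 now bears two single bonds, to Si8 and to C2; Si8 has four bonds again, with oxygen in the place of the acyl carbon; and C2 bears two bonds, to O3 and to the methyl carbon, and no hydrogen, which makes it a carbene carbon as drawn. Counted from the reactant at its lowest located minimum; in this class one molecule passes through the saddle point; all at B3LYP-D3(BJ)/def2-SVP in the gas phase, the geometries and harmonic frequencies too. The energy that vibrations keep at absolute zero, the zero-point energy, differs between starting point and saddle point: that difference is added. A correction of -0.7 kcal/mol leads from 35.0 kcal/mol in electronic energy to 34.3 kcal/mol with zero-point energy. In the 81 reactions counted for this class the median correction is -0.7 kcal/mol, four in five from -1.1 kcal/mol to -0.4 kcal/mol. Taking 0.7 kcal/mol off the electronic barrier of each of these reactions gave the one with zero-point energy to within 0.4 kcal/mol in at least four cases in five: the margin to keep. 35.0 kcal/mol less 0.7 kcal/mol leaves 34.3 kcal/mol; computed: 34.3 kcal/mol; the gap, 0.0 kcal/mol, lies inside the margin. On the same geometries the more reliable ωB97M-V/def2-TZVP gives this step an electronic barrier of 27.2 kcal/mol.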